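`CCC[C:8]#[N+:1][S-:3].C/[N:4]=[CH:5]/CC(F)F`

Two bonds have to be made in this step, C8-C5 and S3-N4, and you can read both off the reaction as drawn: `CCC[C:8]#[N+:1][S-:3].C/[N:4]=[CH:5]/CC(F)F>>CCC[C:8]1=[N:1][S:3][N:4](C)[C@@H:5]1CC(F)F`. No bond is drawn as broken outright, but look at what the drawing does to two others: C8-N1 stands triple on the left and double on the right, and C5-N4 stands double on the left and drops to a single bond on the right.

As drawn, from left to right, this step is a 1,3-dipolar cycloaddition of a nitrile sulfide to an imine. This way round is one of two ways in which these two partners could add; calculation alone does not settle which way such partners take in an experiment.

Now go through the two molecules atom by atom; the drawing is all you need for this. In `CCC[C:8]#[N+:1][S-:3]` a propyl chain stands on C8, C8 is joined to N1, and N1 is joined to S3, with a formal plus charge on N1 and a formal minus charge on S3. The two ends of that three-atom chain are C8 and S3. In `C/[N:4]=[CH:5]/CC(F)F` N4 carries a methyl group, and C5 carries one hydrogen and a difluoroethyl chain. C8 is the atom that takes up C5, and S3 is the atom that takes up N4. Now count the ring in the product as drawn, `CCC[C:8]1=[N:1][S:3][N:4](C)[C@@H:5]1CC(F)F`: it has five members. There the propyl chain stays on C8, the methyl group on N4 and the difluoroethyl chain on C5. C5 is a stereocentre as drawn, N1 and S3 carry no formal charge, and C8-N1 is the double bond of the ring.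

Those are the structures; now walk the path from the reactant end to the product end. The path runs in one stage. You need one convention for the heights: unless the sentence names something else, read every energy as electronic energy at B3LYP-D3(BJ)/def2-SVP in the gas phase and every barrier as measured from the complex of the two partners. You need another for the bonds: by bond order is meant the Wiberg bond order in the IAO basis, by charge the IAO charge.

Keep your eye on the two pairs of atoms that must end up bonded, C8 with C5 and S3 with N4: once 3% of the stretch of the path in which the bonds change lies behind, the electronic energy at B3LYP-D3(BJ)/def2-SVP in the gas phase has come to 10.8 kcal/mol above the complex of the two partners; C8-C5 measures 2.58 Å (bond order 0.05), S3-N4 measures 2.93 Å (0.05).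

Where does the transition state lie? 43% of the stretch of the path in which the bonds change lies before the transition state. How high does it stand? Here you meet a barrier of 19.7 kcal/mol in electronic energy above the complex of the two partners at B3LYP-D3(BJ)/def2-SVP in the gas phase. Right beside it stands a barrier of 23.5 kcal/mol in electronic energy above the complex of the two partners at ωB97M-V/def2-TZVP//B3LYP-D3(BJ)/def2-SVP in the gas phase. And how far have the two forming bonds come at that point? Early or late is judged here by the bond orders: on average the two forming bonds have come 36% of their way at the transition state (early under 40%, late over 60%), which makes it early; the place on the way, in per cent of the stretch, is a second measure.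

Now return to C8-C5 and S3-N4: once 74% of the stretch of the path in which the bonds change lies behind, the electronic energy at B3LYP-D3(BJ)/def2-SVP in the gas phase has come to 4.5 kcal/mol above the complex of the two partners; C8-C5 measures 1.64 Å (bond order 0.87), S3-N4 measures 2.31 Å (0.68).

The point at 74% of that stretch is not the path's end: its energy stands 22.4 kcal/mol above the minimum at the product end of the path. The step as a whole has a reaction energy that comes to -17.9 kcal/mol in electronic energy between the minima at the two ends of the path at B3LYP-D3(BJ)/def2-SVP in the gas phase. On the same geometries the more reliable ωB97M-V/def2-TZVP gives this step a reaction energy of -27.7 kcal/mol.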